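Start with the reaction as drawn: `CO/[CH:7]=[CH:2]/[CH:8]=[CH:3]/COC[CH:1]=[CH2:9]>>CO[C@@H:7]1[CH2:9][C@@H:1]2COC[C@@H:3]2[CH:8]=[CH:2]1`. C7 carries the methoxy group and is double-bonded to C2; C2 is joined to C8, and C8 is double-bonded to C3. C3 bears a methylene, then comes the ether oxygen, then a second methylene, and that one is attached to C1. C1 is double-bonded to C9, a methylene end.

Two bonds form, C3-C1 and C7-C9. C8-C2 rises to a double bond; C3-C8, C2-C7 and C1-C9 each drop to a single bond. The product holds a six-membered ring of carbons fused to a five-membered ring that contains the oxygen. As drawn, from left to right, this step is an intramolecular Diels-Alder reaction. In the calculation the transition state has a cis ring fusion.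

How high is that saddle point? The question is empty until it is clear what kind of energy is meant and where the count starts. The setting, unless another is named: electronic energy, ωB97M-V/def2-TZVP//B3LYP-D3(BJ)/def2-SVP, the gas phase, with a barrier measured from the reactant at its lowest located minimum. On those terms the step faces a barrier of 25.9 kcal/mol above the reactant at its lowest located minimum, in electronic energy at ωB97M-V/def2-TZVP//B3LYP-D3(BJ)/def2-SVP in the gas phase.

Does that figure survive once the molecule is allowed to vibrate? The calculation finds a barrier of 26.8 kcal/mol above the reactant at its lowest located minimum, in electronic energy with zero-point energy at ωB97M-V/def2-TZVP//B3LYP-D3(BJ)/def2-SVP in the gas phase. What of enthalpy? The step shows a barrier of 25.4 kcal/mol above the reactant at its lowest located minimum, in enthalpy at ωB97M-V/def2-TZVP//B3LYP-D3(BJ)/def2-SVP in the gas phase.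

Free energy is the next thing to check, and its harmonic form comes in first. The saddle point stands at a barrier of 30.1 kcal/mol above the reactant at its lowest located minimum, in free energy (harmonic, 1 atm) at ωB97M-V/def2-TZVP//B3LYP-D3(BJ)/def2-SVP in the gas phase.

A sceptic asks next how the soft vibrations are treated. The treatment of low modes after Grimme gives each vibration an entropy between that of a harmonic oscillator and that of a free rotor, closer to the rotor the softer the vibration, while zero-point energy and enthalpy stay harmonic. With that treatment the step carries a barrier of 28.9 kcal/mol above the reactant at its lowest located minimum, in free energy (low modes after Grimme, 1 atm) at ωB97M-V/def2-TZVP//B3LYP-D3(BJ)/def2-SVP in the gas phase.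

Does the standard state matter? For the harmonic treatment the answer is a barrier of 30.1 kcal/mol above the reactant at its lowest located minimum, in free energy (harmonic, 1 M) at ωB97M-V/def2-TZVP//B3LYP-D3(BJ)/def2-SVP in the gas phase. For the low modes it is a barrier of 28.9 kcal/mol above the reactant at its lowest located minimum, in free energy (low modes after Grimme, 1 M) at ωB97M-V/def2-TZVP//B3LYP-D3(BJ)/def2-SVP in the gas phase.

Where does the step lead? The path ends with a -37.6 kcal/mol reaction energy between the minima at the two ends of the path, in electronic energy at ωB97M-V/def2-TZVP//B3LYP-D3(BJ)/def2-SVP in the gas phase. It also shows a -33.0 kcal/mol reaction energy between the minima at the two ends of the path, in electronic energy at B3LYP-D3(BJ)/def2-SVP in the gas phase.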